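`[CH:9]#[N+:7][O-:6].CCS(=O)(=O)[C:2]#[N:1]>>CCS(=O)(=O)[c:2]1[o:6][n:7][cH:9][n:1]1`

`Cl[C:9]#[N+:7][O-:6].CCS(=O)(=O)[C:2]#[N:1]>>CCS(=O)(=O)[c:2]1[o:6][n:7][c:9](Cl)[n:1]1`

The two reactions shown share their class: either one, taken from left to right as drawn, is a 1,3-dipolar cycloaddition of a nitrile oxide to a cyano group.

One thing separates the two reactions: the hydrogen member carries a hydrogen atom on C9, and the chloro member carries a chlorine atom there. On the left-hand side of each reaction stand two molecules. One is the nitrile oxide, with C9 triply bonded to N7 and N7 bonded to O6, where N7 is drawn with a positive charge and O6 with a negative one. The other is ethylsulfonyl cyanide, whose sulfur holds the cyano carbon C2, triply bonded to N1. On the right-hand side stands one molecule, a neutral five-membered ring running C2, O6, N7, C9, N1 and back to C2, with the ethylsulfonyl group on C2. In both members two bonds are new on the right-hand side: C9-N1 and O6-C2. No two atoms bonded on the left are parted on the right. C9-N7 and N1-C2, triple on the left, are double in the ring. The hydrogen or chlorine atom sits directly on C9, an atom whose bonds change, on both sides: at the end of the nitrile oxide on the left, and on the ring carbon between N7 and N1 on the right.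

Lower means more negative or less positive, and a lower member is named only where the two differ by more than 1.0 kcal/mol; right-hand side less left-hand side, taken between the separate, relaxed molecules of the two sides: that is either member's reaction energy; gas phase and electronic energy are common to the four reaction energies; structures are not part of the comparison: reactants and products are those optimised at B3LYP-D3(BJ)/def2-SVP for both levels.

The hydrogen member has a reaction energy of -54.0 kcal/mol at B3LYP/def2-SVP, the chloro member one of -60.9 kcal/mol, so that the chloro member lies 6.9 kcal/mol lower.

At B3LYP-D3(BJ)/def2-SVP the reaction energy of the hydrogen member is -58.1 kcal/mol and that of the chloro member -65.7 kcal/mol; the two differ by 7.6 kcal/mol, with the chloro member the lower.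

The chloro member's reaction energy less the hydrogen member's equals the energy of an exchange on paper, in which the chloro member's reaction runs forwards and the hydrogen member's backwards.

Putting B3LYP-D3(BJ)/def2-SVP in place of B3LYP/def2-SVP shifts the hydrogen member's reaction energy by -4.1 kcal/mol and the chloro member's by -4.8 kcal/mol; the difference between the two changes by 0.7 kcal/mol, from -6.9 kcal/mol to -7.6 kcal/mol.

The count for this class covers 60 pairs built from 45 reactions: a pair's difference changes by a median of 0.4 kcal/mol, against 4.4 kcal/mol for a reaction energy alone, both as sizes; in eight pairs out of ten the change is 0.8 kcal/mol or less; for the 38 pairs that can be ranked at B3LYP/def2-SVP, the ranking at B3LYP-D3(BJ)/def2-SVP is the same in 38, reversed in none and too close to call in none; the pairs counted for the class include this pair.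

For a pair of the class that was not counted, the difference at B3LYP/def2-SVP is kept as the estimate at B3LYP-D3(BJ)/def2-SVP, with 0.8 kcal/mol either way covering eight cases out of ten; in 38 of the 38 ranked pairs the lower member stays the same; one reaction energy alone shifts by 4.4 kcal/mol in the median, at least double the 0.4 kcal/mol of a difference; the counts compare one setting with the other and give no verdict on either level.

This pair's own difference changes by 0.7 kcal/mol between the two settings, within the rule's 0.8 kcal/mol; and the chloro member keeps the lower reaction energy from B3LYP/def2-SVP to B3LYP-D3(BJ)/def2-SVP.

How often such an estimate holds was counted on some computed cases of the class; for further cases it may hold less often.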